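In `O[C@@H:8]1[O:9][CH:4]=[CH:7]1` a hydroxyl group sits on C8, the one saturated carbon of a four-membered ring. C8 is bonded to the ring oxygen O9 on one side and to the alkene carbon C7 on the other, and C4, the second alkene carbon, links C7 to O9. The products `O[CH:8]=[O:9]` and `[CH:4]#[CH:7]` show what has to happen. C8-C7 breaks and C4-O9 breaks, so the ring falls into two fragments. C8-O9 rises to a double bond and stays in the fragment that carries the hydroxyl group. C4-C7 gains triple-bond character and becomes the two-carbon fragment. At the saddle point the reacting atoms C8, O9, C4 and C7 form a ring of four atoms.

Two bonds are given up and two others are strengthened in the same step. How high is the barrier for such an exchange, and how do the energies of the two ends of the path compare? How far does each answer depend on the level that supplies it? For what comes next, energies are given in electronic energy at B3LYP-D3(BJ)/def2-SVP in the gas phase, unless something else is named, and a barrier is counted from the minimum at the reactant end of the path. On the optimised structures the calculation finds a barrier in electronic energy above the minimum at the reactant end of the path at B3LYP-D3(BJ)/def2-SVP in the gas phase that comes to 53.3 kcal/mol. The two ends of the path are separated by a reaction energy in electronic energy between the minima at the two ends of the path at B3LYP-D3(BJ)/def2-SVP in the gas phase that comes to -0.6 kcal/mol.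

The nearest relative of this level by name is the one that omits the dispersion term. Single points there yield a barrier in electronic energy above the minimum at the reactant end of the path at B3LYP/def2-SVP//B3LYP-D3(BJ)/def2-SVP in the gas phase that comes to 53.3 kcal/mol, beside a reaction energy in electronic energy between the minima at the two ends of the path at B3LYP/def2-SVP//B3LYP-D3(BJ)/def2-SVP in the gas phase that comes to -1.9 kcal/mol. As for the contribution of the term itself, at B3LYP-D3(BJ)/def2-SVP, in electronic energy, the D3(BJ) dispersion term moves the barrier, counted from the minimum at the reactant end of the path, by 0.0 kcal/mol, which counts as about the same.

The next level in the series returns a barrier in electronic energy above the minimum at the reactant end of the path at M06-2X/def2-TZVP//B3LYP-D3(BJ)/def2-SVP in the gas phase that comes to 56.9 kcal/mol. Set against the starting value, in electronic energy in the gas phase, the change from B3LYP-D3(BJ)/def2-SVP to M06-2X/def2-TZVP//B3LYP-D3(BJ)/def2-SVP raises the barrier, counted from the minimum at the reactant end of the path, by 3.6 kcal/mol. Its value for the overall change is a reaction energy in electronic energy between the minima at the two ends of the path at M06-2X/def2-TZVP//B3LYP-D3(BJ)/def2-SVP in the gas phase that comes to -0.4 kcal/mol.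

The remaining level assigns the step a barrier in electronic energy above the minimum at the reactant end of the path at ωB97M-V/def2-TZVP//B3LYP-D3(BJ)/def2-SVP in the gas phase that comes to 55.4 kcal/mol. It places the products at a reaction energy in electronic energy between the minima at the two ends of the path at ωB97M-V/def2-TZVP//B3LYP-D3(BJ)/def2-SVP in the gas phase that comes to -0.1 kcal/mol. For the barrier, in electronic energy in the gas phase, the change from B3LYP-D3(BJ)/def2-SVP to ωB97M-V/def2-TZVP//B3LYP-D3(BJ)/def2-SVP raises the barrier, counted from the minimum at the reactant end of the path, by 2.0 kcal/mol.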